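What has to change, bond by bond, in `COC(=O)[C@:5]12C[C@H](C(N)=O)[C@H:7]([CH:6]=[CH:2]1)[O:8][C:3]2=O>>COC(=O)[C:5]1=[CH:2][CH:6]=[CH:7][C@@H](C(N)=O)C1.O=[C:3]=[O:8]`, and what barrier does that step carry?

Two bonds have to break, C5-C3 and C7-O8; the atoms that end up doubly bonded are neighbours already in the reactant. As drawn, from left to right, this step is a retro-Diels-Alder loss of carbon dioxide from the bicyclic adduct of a 2-pyrone and an alkene.

The reactant `COC(=O)[C@:5]12[CH:2]=[CH:6][C@H:7]([O:8][C:3]1=O)[C@@H](C(N)=O)C2` is a bicyclic lactone with C5 and C7 as its bridgeheads, and three bridges of two atoms each run between them. One bridge is the double bond between C2 and C6, with C2 on C5 and C6 on C7. The second is the lactone link, C3 on C5 and O8 on C7, and C3 also carries a carbonyl oxygen. The third is saturated: a methylene carbon on C5 and, on C7, a carbon bearing the primary amide group. Beyond its three ring bonds, C5 bears the methyl ester group, and C7 bears a hydrogen.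

C3 and O8 depart as carbon dioxide, `O=[C:3]=[O:8]`, where O8-C3 rises to a double bond. What remains, `COC(=O)[C:5]1=[CH:2][CH:6]=[CH:7][C@@H](C(N)=O)C1`, is a six-membered carbocycle built from the alkene bridge and the saturated bridge. In it C5-C2 rises to a double bond, C6-C7 rises to a double bond, and C2-C6 drops to a single bond. The ester group now stands on the double-bond carbon C5.

Geometries from B3LYP-D3(BJ)/def2-SVP; on them electronic energies in the gas phase, barriers from the reactant at its lowest located minimum. Between M06-2X/def2-TZVP and ωB97M-V/def2-TZVP this step's barrier moves by -0.5 kcal/mol: from 37.2 kcal/mol to 36.7 kcal/mol. The 244 steps of its class computed alike show -0.5 kcal/mol in the median for that change, eight of ten between -0.7 kcal/mol and -0.2 kcal/mol: this step lies inside that span. The barrier at ωB97M-V/def2-TZVP of a next step computed alike is estimated by its barrier at M06-2X/def2-TZVP with the class's median added, give or take 0.3 kcal/mol: in the class itself that held for eight of ten or more of the steps. This step's own barriers, 37.2 kcal/mol at M06-2X/def2-TZVP and 36.7 kcal/mol at ωB97M-V/def2-TZVP, differ by 0.5 kcal/mol; once the median is added the distance is 0.0 kcal/mol (the sum: 36.7 kcal/mol): within the allowance. This step is one of the 244 steps counted.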